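What could the forecaster see? The drawn structures and the list of bonds that change. What could it not see? Any number of the calculation. I sit in the same seat and read the step: `C[C@@:3](Oc1ccccc1)([N@H+:6](C1CCCCC1)[C@@H]1/C(=C\c2ccccc2)C(=O)c2ccccc21)[O-:1].c1[nH:8][c:10](=[O:5])ccc1>>c1cc(ccc1)/C=C1\[C@H](c2ccccc2C1=O)[N:6](C1CCCCC1)[C@@:3](Oc1ccccc1)([OH:1])C.c1c[n:8][c:10](cc1)[OH:5]`. The step is a proton relay by way of 2-pyridone that turns a zwitterionic tetrahedral adduct into the neutral one.

I read the substrate. C3 bears O1, N6, a methyl group and a phenoxy group. O1 carries the negative charge. N6 carries the positive charge, holds H6 and also bears a cyclohexyl ring. The pyridone holds H8 on N8 and O5 on C10. Two bonds form: O1-H8 and H6-O5. Two bonds break: N6-H6 and N8-H8. In the first product N6 is neutral and O1 holds the former H8. The second product is the hydroxy tautomer, with the former H6 on O5 and no hydrogen on N8.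

The forecaster argued that separated charges on nearby atoms would be very unfavourable in the gas phase. It expected the pyridone to act as a two-point shuttle. It pictured a cyclic arrangement that should suit the double transfer. It judged that few heavy atoms would need to move. It expected the loss of zero-point energy in the transferring modes to bring the barrier down further. It thought the tight ring would add small entropic cost.

The forecaster reasoned that O1 would be the strongest base present. It expected H8 to move first and reach O1 with almost no resistance. It thought the remaining hurdle would be the transfer of H6 from N6 to O5. It argued that this transfer should be favourable and the transition state should be early for H6. It expected N6-H6 to be stretched only moderately and H6-O5 to stay long.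

Three things are at stake: the barrier, N6-H6 and H6-O5. I turn to the calculation. The neural network potential OrbMol v2 supplied both energies and geometries. Gas-phase free energy (Grimme's treatment of low modes, at 298 K and 1 atm) is meant, counted from the path's first minimum; at the reactant end the molecules lie together as one complex.

I want the balance of the step before the climb. The step carries a reaction energy that comes to -2.3 kcal/mol from the first minimum to the last, the products lying together as one complex. How high is the climb? The step has a 1.4 kcal/mol barrier. The blind forecast of 3.0 kcal/mol for the barrier came out 1.6 kcal/mol too high. A single arrangement and conformer of the partners was followed, and a lower one may exist.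

Now the geometry, and I take H8 now. The pyridone shows N8-H8 measuring 1.05 Å in the path's first minimum. The saddle point shows N8-H8 at 1.35 Å at the transition state. On the oxygen side I find an O1-H8 distance of 1.15 Å in the transition state. The product shows an O1-H8 separation of 0.99 Å in the path's last minimum.

GFN2-xTB provided the Wiberg bond orders. For this same proton the saddle point has a bond order of 0.35 for N8-H8 at the transition state and a bond order of 0.51 for O1-H8. Around C3 it has a bond order of 1.13 for C3-O1 and a bond order of 0.82 for N6-C3. In the pyridone ring it has a bond order of 1.39 for O5-C10.

Now H6. The substrate shows N6-H6 of length 1.04 Å at the reactant end of the path. At the saddle point I read N6-H6 measuring 1.09 Å in the transition state. The forecast of 1.19 Å for N6-H6 was 0.10 Å too long. The same bond has a bond order of 0.72 for N6-H6.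

What about the oxygen side of H6? The product shows H6-O5 measuring 0.99 Å at the product end. The saddle point has a bond order of 0.17 for H6-O5 at the saddle. Its geometry shows H6-O5 of length 1.52 Å at the saddle. The guess of 1.38 Å for H6-O5 lay 0.14 Å too short. The potential mimics ωB97M-V in def2-TZVPD. To match DFT on like steps, the energy of the saddle point was lowered by three tenths of a kcal/mol.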